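Student: Here is a step, `Brc1ccc[c:9]([N:1]=[N+:4]=[N-:2])[n:5]1>>Brc1ccc[c:9]2[n:1][n:4][n:2][n:5]12`: how high is its barrier, and how much does that number differ from one level of theory to another?

Tutor: Let us begin with the bonds. N5-N2 is the new bond, and it closes between the ring nitrogen N5 and the terminal azide nitrogen N2. No bond breaks outright on the drawing. C9-N1 gains double-bond character, and N4-N2, drawn double in the azide, gives up bond order.

Now read the rest of the drawing. C9 carries the chain N1, N4, N2 and stands next to N5 in the six-membered ring, and the bromine sits on the other carbon beside N5. Closing N5-N2 makes a five-membered ring of C9, N1, N4, N2 and N5, which shares C9 and N5 with the six-membered ring. The formal charges of the azide chain are gone in the drawn product.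

As drawn, from left to right, this step is an azide-tetrazole ring closure.

The saddle point and the minima on both sides were optimised at B3LYP-D3(BJ)/def2-SVP. Every other level here is a single point on those geometries. That leaves three questions for you. How high is the saddle point above the azide? What do the other two levels give for it? And what do the three levels give for the energy between the two sides?

For all that comes now, the level is B3LYP-D3(BJ)/def2-SVP in the gas phase and the energies are given in electronic energy, unless something else is named; a barrier is counted from the reactant at its lowest located minimum. Counting from the azide, the calculation arrives at a 22.7 kcal/mol barrier in electronic energy above the reactant at its lowest located minimum at B3LYP-D3(BJ)/def2-SVP in the gas phase. The first single point brings a 20.7 kcal/mol barrier in electronic energy above the reactant at its lowest located minimum at B3LYP/6-31G(d)//B3LYP-D3(BJ)/def2-SVP in the gas phase. The second single point brings a 21.7 kcal/mol barrier in electronic energy above the reactant at its lowest located minimum at ωB97M-V/def2-TZVP//B3LYP-D3(BJ)/def2-SVP in the gas phase.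

Now turn to the two sides of the step. Setting the azide against the fused product, the calculation comes to a reaction energy of 6.3 kcal/mol in electronic energy between the separate, relaxed molecules of the two sides at B3LYP-D3(BJ)/def2-SVP in the gas phase. The first single point has a reaction energy of 4.4 kcal/mol in electronic energy between the separate, relaxed molecules of the two sides at B3LYP/6-31G(d)//B3LYP-D3(BJ)/def2-SVP in the gas phase. The second has a reaction energy of 0.7 kcal/mol in electronic energy between the separate, relaxed molecules of the two sides at ωB97M-V/def2-TZVP//B3LYP-D3(BJ)/def2-SVP in the gas phase.

That leaves your second question, the barrier at each single point set against the barrier at the level of the optimisation. Taking the levels in the order used so far, in electronic energy in the gas phase, the change from B3LYP-D3(BJ)/def2-SVP to B3LYP/6-31G(d)//B3LYP-D3(BJ)/def2-SVP lowers the barrier, counted from the reactant at its lowest located minimum, by 2.0 kcal/mol. For the remaining level, in electronic energy in the gas phase, the change from B3LYP-D3(BJ)/def2-SVP to ωB97M-V/def2-TZVP//B3LYP-D3(BJ)/def2-SVP moves the barrier, counted from the reactant at its lowest located minimum, by 1.0 kcal/mol, which counts as about the same.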